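`C[C:8](=[O:7])/[C:9](C)=[C:2](\C)N`

Start with the groups on the drawing: C8 is a ketone carbon that bears a methyl group and a double bond to O7, its neighbour C9 bears a methyl group and a double bond to C2, and C2 bears a methyl group and an amino group. The ketone and the amino group stand at the two ends of one carbon-carbon double bond: `C[C:8](=[O:7])/[C:9](C)=[C:2](\C)N>>C[C:8]1=[C:9](C)[C:2](C)(N)[O:7]1`.

This step is classed by the bonds that change in it: a carbon-oxygen bond forms, a carbon-carbon single bond becomes a double bond, a carbon-carbon double bond becomes a single bond and a carbon-oxygen double bond becomes a single bond; the other members are steps that start from one molecule, taken from a public data set and computed anew, that share this pattern. The sorting looks at the changing bonds and at which of them share an atom, at nothing beyond in the molecule; the members hold up to 8 non-hydrogen atoms.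

The reactant is one open-chain molecule, and the chain of interest runs O7, C8, C9, C2. Its two ends are O7 and C2, and the C2-O7 bond forms between them. C8-O7 drops to a single bond. C9-C2 drops to a single bond as well, and C8-C9 rises to a double bond, which places the carbon-carbon double bond one position along the chain. No second molecule takes part. The product `C[C:8]1=[C:9](C)[C:2](C)(N)[O:7]1` is new in its four-membered ring of one oxygen and three carbons, O7, C8, C9 and C2. In it C2 is a saturated carbon with O7 and the amino group on the same atom, and C8 bears O7 as a ring member beside its double bond to C9.

In this class one molecule passes through the saddle point; its barriers here are measured from the minimum at the reactant end of the path, at B3LYP-D3(BJ)/def2-SVP, gas phase, on that level's own geometries and harmonic frequencies. A barrier with zero-point energy is the electronic barrier plus the change in the energy that vibrations retain at absolute zero. For this step the calculation gives 34.1 kcal/mol in electronic energy and 33.6 kcal/mol with zero-point energy: its correction is -0.5 kcal/mol. 108 steps counted for the class: a median correction of -0.9 kcal/mol, four in five between -1.6 kcal/mol and -0.3 kcal/mol; this step's correction lies inside that range. With only the electronic barrier of a further step in hand: take off 0.9 kcal/mol, keep 0.7 kcal/mol as margin; at least four of five counted steps lay inside. 34.1 kcal/mol less 0.9 kcal/mol leaves 33.2 kcal/mol; computed: 33.6 kcal/mol; the gap, 0.4 kcal/mol, lies inside the margin.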